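Start at the reactant end of the path, before any bond has started to change: there is one molecule, a substituted cyclopentadiene, and the other end of the path holds an isomer of it with the same ring atoms. As drawn, the step is `Clc1ccc([C:4]2=[CH:5][CH:2]=[CH:8][C@H:9]2[SiH3:3])cc1>>Clc1ccc([C@@:4]2([SiH3:3])[CH:9]=[CH:8][CH:2]=[CH:5]2)cc1`. The step drawn here, read from left to right, is a [1,5]-sigmatropic shift of a silyl group around a cyclopentadiene ring.

Take the reactant, `[SiH3:3][C@@H:9]1[CH:8]=[CH:2][CH:5]=[C:4]1c1ccc(Cl)cc1`, and walk round its five-membered ring. C9 is the one saturated ring carbon. It carries the silyl group, attached through Si3, and one hydrogen. Its neighbour C4 carries the para-chlorophenyl group and is doubly bonded to C5. C5 is singly bonded to C2, C2 is doubly bonded to C8, and C8 is singly bonded to C9. A single bond between C9 and C4 closes the ring. C5, C2 and C8 each carry one hydrogen and nothing else.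

Now take the product, `[SiH3:3][C:4]1(c2ccc(Cl)cc2)[CH:9]=[CH:8][CH:2]=[CH:5]1`. The ring runs through the same five carbons, but C4 is now the saturated ring carbon, and it carries the silyl group and the para-chlorophenyl group on the same atom. C9 keeps its one hydrogen and has become a doubly bonded ring carbon.

Between these two structures the silyl group moves from one ring carbon to its neighbour. The Si3-C4 bond forms and the Si3-C9 bond breaks, so one bond forms and one bond breaks. The ring bonds answer to that move. C9-C8 rises to a double bond, and C5-C2 rises to a double bond. C4-C5 drops to a single bond, and C2-C8 drops to a single bond.

The groups around the reacting atoms are plain to read. The silyl group is the parent group, three hydrogens on silicon, and it keeps all three. The carbon it leaves bears a hydrogen. The carbon it arrives at bears the para-chlorophenyl group, which stays on C4 from one end of the path to the other, and the chlorine stays on that benzene ring, opposite the point where it joins C4.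

Counted from the minimum at the reactant end of the path, the energies are electronic, at B3LYP-D3(BJ)/def2-SVP in the gas phase; how far a bond has come is measured by the share made of its change in Wiberg bond order from end to end of the path. 17.2 kcal/mol up to the saddle point, +7.7 kcal/mol from end to end of the path. At the saddle point Si3-C4 measures 2.16 Å (bond order 0.41) and Si3-C9 measures 2.18 Å (bond order 0.41). 54%: so far, on the mean, the two forming and breaking bonds have come at the saddle point; over 152 steps of the class, computed alike, the median is 51%, and the middle eight tenths run from 49% to 54%: this step lies at the upper edge of that span, within a point of its end. These steps split at their median reaction energy, +1.4 kcal/mol: the half with the lower reaction energies has its saddle points at a median of 50%, the other half at 52%: in this class the bonds have come less far at the saddle points of the steps with the lower reaction energies; this step is of the half with the higher reaction energies. Three classes, computed alike and ordered by their median reaction energies, each with that median and, behind it, the median of how far the bonds have come at its saddle points: 67 steps of the kind a diimide reduction of an alkyne: -89.5 kcal/mol, 15%; 54 steps of the kind a ring closure of an alpha-diazoimine to a 1,2,3-triazole: -22.4 kcal/mol, 20%; this step's own class, 152 steps: +1.4 kcal/mol, 51%. Eight of ten or more of the steps of this step's class keep within 3 points of its median; allow for as much on a next step of the class; less far the lower that next step's reaction energy.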